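What separates the two computed barriers of the step `COc1cccc(-[n:4]2[n:1][n:9][c:2](C)[n:5]2)c1>>COc1cccc([N-:4][N+:5]#[C:2]C)c1.[N:1]#[N:9]`, and what is to be allowed for on a next step of its class? The reactant `COc1cccc(-[n:4]2[n:1][n:9][c:2](C)[n:5]2)c1` carries two groups on its ring: a methyl group on C2, and on N4 a benzene ring with a methoxy group meta to the point of attachment. As drawn, from left to right, this step is a loss of dinitrogen from a 2,5-disubstituted tetrazole to a nitrile imine. Going round the five-membered ring of the reactant one meets N4, N1, N9, C2 and N5, and N5 is bonded back to N4. Four ring atoms are nitrogen and one is carbon. N4 has N1 and N5 as ring neighbours, C2 has N9 and N5, and N5 stands between the two atoms that bear groups. N1, N9 and N5 bear no group at all. Two ring bonds break in this step: C2-N9 and N4-N1. These two cuts free N1 and N9 as a pair, bonded to each other alone, and N1-N9 becomes the triple bond of dinitrogen, `N#N`. The remaining three ring atoms stay linked as an open chain in `C[C:2]#[N+:5][N-:4]c1cccc(OC)c1`. There the new triple bond is C2-N5, N5 bears a formal positive charge, and N4 bears a formal negative charge. The methyl group remains on C2 and the aryl group on N4, so neither group takes part in a bond change. N4 and N5 stay bonded to each other in the open chain. On geometries from B3LYP-D3(BJ)/def2-SVP throughout: electronic energies in the gas phase, with barriers from the minimum at the reactant end of the path. 39.3 kcal/mol at B3LYP-D3(BJ)/def2-SVP, 36.0 kcal/mol at B3LYP-D3(BJ)/def2-TZVP: this step's barrier moves by -3.3 kcal/mol between the two. Eight of ten of the 40 steps of its class computed alike show a move between -3.6 kcal/mol and -3.3 kcal/mol, with a median of -3.4 kcal/mol: this step lies at the upper edge of that span. For a next step of this class computed alike: add the class's median to the barrier at B3LYP-D3(BJ)/def2-SVP and allow for 0.2 kcal/mol: so near the sum came to the barrier at B3LYP-D3(BJ)/def2-TZVP in eight of ten or more of these steps. On this step itself 39.3 kcal/mol with the median added gives 35.9 kcal/mol, 0.1 kcal/mol from the 36.0 kcal/mol at B3LYP-D3(BJ)/def2-TZVP: within that allowance.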